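`CC(C)/[CH:9]=[S+:4]/[O-:6].C[C:2](C)=[CH:5]C(F)F`

Start with the ring of five atoms in which the bonds change: C9, S4 and O6 on one partner, C2 and C5 on the other. The step as drawn is `CC(C)/[CH:9]=[S+:4]/[O-:6].C[C:2](C)=[CH:5]C(F)F>>CC(C)[C@H:9]1[S:4][O:6][C:2](C)(C)[C@H:5]1C(F)F`. The step drawn here, read from left to right, is a 1,3-dipolar cycloaddition of a sulfine (a thiocarbonyl oxide) to an alkene.

When I read a drawing like this, I go through the atoms one at a time. On the left, C9 carries an isopropyl group and a hydrogen and is double-bonded to S4. S4 holds the positive formal charge, and O6, bonded to S4, holds the negative one. The alkene has C2 with its two methyl groups, double-bonded to C5, and C5 carries a hydrogen and the difluoromethyl group. On the right, the same five atoms stand in one ring in the order C9, S4, O6, C2, C5, and the formal charges are gone. Two bonds form: C9-C5 and O6-C2. C9-S4 drops to a single bond, and so does C5-C2. As drawn, S4 stays bonded to both C9 and O6 on both sides of the arrow. The isopropyl group ends up on C9, the difluoromethyl group on C5 and the two methyl groups on C2, and the product as drawn has stereocentres at C9 and C5. The path in this calculation is the endo one, with the difluoromethyl group as the reference group.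

Now the numbers. To read the energies, note that the level is B3LYP-D3(BJ)/def2-SVP in the gas phase and the energies are given in electronic energy, unless something else is named; a barrier is counted from the complex of the two partners. Likewise, charges are IAO charges and bond orders are Wiberg bond orders in the IAO basis. The path has a single stage.

Look at the two new bonds, C9-C5 and O6-C2: at 1% of the stretch of the path in which the bonds change the electronic energy at B3LYP-D3(BJ)/def2-SVP in the gas phase is 6.4 kcal/mol above the complex of the two partners, with C9-C5 at 2.74 Å (bond order 0.05), O6-C2 at 2.64 Å (0.05).

Where on the way to closing C9-C5 and O6-C2 does the transition state lie? The transition state lies at 47% of the stretch of the path in which the bonds change, and judged by how far the bond changes have come, the transition state is early.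

How high does a chemist have to climb to get there? The climb comes out as a barrier of 15.2 kcal/mol in electronic energy above the complex of the two partners at B3LYP-D3(BJ)/def2-SVP in the gas phase. Beside it stands a barrier of 22.7 kcal/mol in electronic energy above the complex of the two partners at ωB97M-V/def2-TZVP//B3LYP-D3(BJ)/def2-SVP in the gas phase.

Back to C9-C5 and O6-C2: at 50% of the stretch of the path in which the bonds change the electronic energy at B3LYP-D3(BJ)/def2-SVP in the gas phase is 15.1 kcal/mol above the complex of the two partners, with C9-C5 at 2.21 Å (bond order 0.43), O6-C2 at 2.14 Å (0.33).

At 50% of that stretch the path is not yet at its end: the energy there lies 47.4 kcal/mol above the minimum at the product end of the path. The calculation gives a reaction energy of -32.3 kcal/mol in electronic energy between the minima at the two ends of the path at B3LYP-D3(BJ)/def2-SVP in the gas phase. A basis as small as def2-SVP describes oxidised sulfur poorly. On the same geometries the more reliable ωB97M-V/def2-TZVP gives this step a reaction energy of -27.4 kcal/mol.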